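Student: In this rearrangement a methyl group and a hydrogen both change places; how does that run along the path, and how high is the climb?

Let us start with what the drawing tells us. The reactant is `CC(=O)NC(C)O`, with labels `C[C:4](=[O:1])[NH:3][CH:7]([OH:9])[CH3:5]`. The nitrogen N3 sits between two carbons. On one side is C4, which carries the carbonyl oxygen O1 and a methyl group. On the other side is C7, which carries one hydrogen, the hydroxyl group made of O9 and H9, and the methyl carbon C5. The product is `C[C:4]([CH3:5])([OH:1])[NH:3][CH:7]=[O:9]`. To get there, C7-C5 breaks and C5-C4 forms, so the methyl group moves from one neighbour of the nitrogen to the other. O9-H9 breaks and O1-H9 forms, so the hydrogen passes from one oxygen to the other. C7-O9 rises to a double bond, and C4-O1 drops to a single bond. The reacting atoms C5, C7, O9, H9, O1 and C4 form a ring of six atoms at the transition state.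

What would one say from the structures alone? A forecaster who saw no number reasoned that the passage of the hydrogen between the two oxygens should be cheap. It reasoned that this passage would leave negative character on O9 and positive character on C4, and that such a polarisation should push the methyl group away from C7 and pull it toward C4. The forecaster therefore expected O9-H9 to change before C7-C5, and it expected a path in two stages, with the hydrogen shift followed by the methyl shift. The forecaster pictured the methyl group midway between its two carbons at the top of the path, and it judged that the transition state would be central. The forecaster thought that the methyl shift would govern the barrier, and it expected a costly step for a saturated carbon bridging two atoms.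

Now to the calculation, with two conventions to begin with: the level is B3LYP-D3(BJ)/def2-SVP in the gas phase and the energies are given in electronic energy, unless something else is named; a barrier is counted from the minimum at the reactant end of the path. Also, by bond order is meant the Wiberg bond order in the IAO basis.

Follow the path to its top and look at where the hydrogen stands between O9 and O1, and where C5 stands between C7 and C4: 47% into the stretch of the path in which the bonds change, the electronic energy at B3LYP-D3(BJ)/def2-SVP in the gas phase stands at 84.3 kcal/mol above the minimum at the reactant end of the path; C5-C4 is 2.20 Å long (bond order 0.34), O1-H9 is 1.06 Å long (0.62), C7-C5 is 2.02 Å long (0.47), O9-H9 is 1.50 Å long (0.23). This is the saddle point itself, as the transition state lies at 47% of the stretch of the path in which the bonds change. On its position, the blind forecast that the transition state would be central holds: judged by how far the bond changes have come, the transition state is central.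

How high is that, stated as a barrier? The path's own level gives a barrier in electronic energy above the minimum at the reactant end of the path at B3LYP-D3(BJ)/def2-SVP in the gas phase that comes to 84.3 kcal/mol. A single-point energy on the same geometry yields a barrier in electronic energy above the minimum at the reactant end of the path at ωB97M-V/def2-TZVP//B3LYP-D3(BJ)/def2-SVP in the gas phase that comes to 85.3 kcal/mol. Regarding the height, the blind forecast of 55.0 kcal/mol for the barrier in electronic energy above the minimum at the reactant end of the path at B3LYP-D3(BJ)/def2-SVP in the gas phase came out 29.3 kcal/mol too low.

Next comes the question of sequence. For the two bonds to hydrogen, along the path O9-H9 and O1-H9 change together. Set against the new carbon-carbon bond, along the path O9-H9 changes before C5-C4. The blind forecast that O9-H9 would change before C7-C5 along the path has the numbers leaning in its favour: at the transition state they put O9-H9 ahead, though not by enough on every measure for a firm call. Concerning the shape of the path, the forecast that the path would run in two stages does not hold: along the path the bonds change in one stage.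

Finally, go on toward the product end and look again at the same four bonds, above all at how close C5 has come to C4 and what is left between C5 and C7: 97% into the stretch of the path in which the bonds change, the electronic energy at B3LYP-D3(BJ)/def2-SVP in the gas phase stands at 50.9 kcal/mol above the minimum at the reactant end of the path; C5-C4 is 1.79 Å long (bond order 0.87), O1-H9 is 0.98 Å long (0.78), C7-C5 is 2.34 Å long (0.04), O9-H9 is 1.76 Å long (0.09).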